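`C[C:4](=[CH2:5])[C:9](F)=[CH2:3].c1cc(C[CH:6]=[O:1])co1`

Notes for later: the ring to watch is the ring of six reacting atoms at the saddle point, C3, C9, C4, C5, C6 and O1, in `C[C:4](=[CH2:5])[C:9](F)=[CH2:3].c1cc(C[CH:6]=[O:1])co1>>C[C:4]1=[C:9](F)[CH2:3][O:1][C@H:6](Cc2ccoc2)[CH2:5]1`.

Reading the structures: the diene `[CH2:5]=[C:4](C)[C:9](=[CH2:3])F` ends in two methylene carbons, C3 and C5, with the fluorine on C9 and the methyl group on C4. Its partner `[O:1]=[CH:6]Cc1ccoc1` brings the carbonyl group C6-O1, and C6 is linked through a methylene group to a furan ring. Two new bonds form: C5-C6 and C3-O1. C4-C9 rises to a double bond. C5-C4 drops to a single bond, C9-C3 drops to a single bond, and C6-O1 drops to a single bond. The product `C[C:4]1=[C:9](F)[CH2:3][O:1][C@H:6](Cc2ccoc2)[CH2:5]1` is the closed ring, with fluorine on C9, methyl on C4 and the furan-bearing methylene group on C6.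

The step drawn here, read from left to right, is a hetero-Diels-Alder reaction of a diene with a heterodienophile.

The saddle point and the minima on both sides were optimised at B3LYP-D3(BJ)/def2-SVP, and every other level here is a single point on those geometries. How high is the barrier at the geometry's own level? How far does the number differ at each of the other levels? And what happens to the reaction energy?

Energies are given in electronic energy at B3LYP-D3(BJ)/def2-SVP in the gas phase and a barrier is counted from the separated molecules, unless something else is named.

Shifts before barriers. Start with the level that differs from the geometry's own in its basis set alone. There, in electronic energy in the gas phase, the change from B3LYP-D3(BJ)/def2-SVP to B3LYP-D3(BJ)/6-31G(d)//B3LYP-D3(BJ)/def2-SVP moves the barrier, counted from the separated molecules, by 0.8 kcal/mol: the two values count as about the same. Keep that basis set and swap the functional. For this pair, in electronic energy in the gas phase, the change from B3LYP-D3(BJ)/def2-SVP to M06-2X/6-31G(d)//B3LYP-D3(BJ)/def2-SVP raises the barrier, counted from the separated molecules, by 2.6 kcal/mol. Now return to the basis set of the geometry, with another functional. Here, in electronic energy in the gas phase, the change from B3LYP-D3(BJ)/def2-SVP to PBE0-D3(BJ)/def2-SVP//B3LYP-D3(BJ)/def2-SVP lowers the barrier, counted from the separated molecules, by 2.0 kcal/mol. Two levels remain, each with its own functional and basis set. For the first of them, in electronic energy in the gas phase, the change from B3LYP-D3(BJ)/def2-SVP to ωB97X-D/6-311+G(d,p)//B3LYP-D3(BJ)/def2-SVP raises the barrier, counted from the separated molecules, by 4.9 kcal/mol. For the second, in electronic energy in the gas phase, the change from B3LYP-D3(BJ)/def2-SVP to ωB97M-V/def2-TZVP//B3LYP-D3(BJ)/def2-SVP raises the barrier, counted from the separated molecules, by 6.2 kcal/mol.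

Now the barriers themselves, in that order of levels. The calculation starts from a barrier that comes to 20.4 kcal/mol above the separated molecules, in electronic energy at B3LYP-D3(BJ)/def2-SVP in the gas phase. The basis-set swap gives a barrier that comes to 19.6 kcal/mol above the separated molecules, in electronic energy at B3LYP-D3(BJ)/6-31G(d)//B3LYP-D3(BJ)/def2-SVP in the gas phase. Next stands a barrier that comes to 23.0 kcal/mol above the separated molecules, in electronic energy at M06-2X/6-31G(d)//B3LYP-D3(BJ)/def2-SVP in the gas phase. The level after that has a barrier that comes to 18.4 kcal/mol above the separated molecules, in electronic energy at PBE0-D3(BJ)/def2-SVP//B3LYP-D3(BJ)/def2-SVP in the gas phase. Then comes a barrier that comes to 25.3 kcal/mol above the separated molecules, in electronic energy at ωB97X-D/6-311+G(d,p)//B3LYP-D3(BJ)/def2-SVP in the gas phase. The line closes with a barrier that comes to 26.6 kcal/mol above the separated molecules, in electronic energy at ωB97M-V/def2-TZVP//B3LYP-D3(BJ)/def2-SVP in the gas phase.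

The reaction energies go in a paragraph of their own, with the levels in the same order. The geometry's own level has a reaction energy that comes to -27.3 kcal/mol between the separate, relaxed molecules of the two sides, in electronic energy at B3LYP-D3(BJ)/def2-SVP in the gas phase. The basis-set swap gives a reaction energy that comes to -27.2 kcal/mol between the separate, relaxed molecules of the two sides, in electronic energy at B3LYP-D3(BJ)/6-31G(d)//B3LYP-D3(BJ)/def2-SVP in the gas phase. Next stands a reaction energy that comes to -33.2 kcal/mol between the separate, relaxed molecules of the two sides, in electronic energy at M06-2X/6-31G(d)//B3LYP-D3(BJ)/def2-SVP in the gas phase. The level after that has a reaction energy that comes to -35.9 kcal/mol between the separate, relaxed molecules of the two sides, in electronic energy at PBE0-D3(BJ)/def2-SVP//B3LYP-D3(BJ)/def2-SVP in the gas phase. Then comes a reaction energy that comes to -27.2 kcal/mol between the separate, relaxed molecules of the two sides, in electronic energy at ωB97X-D/6-311+G(d,p)//B3LYP-D3(BJ)/def2-SVP in the gas phase. The line closes with a reaction energy that comes to -27.2 kcal/mol between the separate, relaxed molecules of the two sides, in electronic energy at ωB97M-V/def2-TZVP//B3LYP-D3(BJ)/def2-SVP in the gas phase.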